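`CSc1ccc([N:7]=[N+:3]=[N-:8])cc1.CO[C:5]#[CH:2]`

N7-C5 and N8-C2 are the two bonds you have to make in this reaction: `CSc1ccc([N:7]=[N+:3]=[N-:8])cc1.CO[C:5]#[CH:2]>>CO[c:5]1[n:7](-c2ccc(SC)cc2)[n:3][n:8][cH:2]1`. The step drawn here, read from left to right, is a 1,3-dipolar cycloaddition of an azide to an alkyne.

What are you looking at on the left? One molecule, `CSc1ccc([N:7]=[N+:3]=[N-:8])cc1`, is an aryl azide: a benzene ring with the azide chain on one carbon and a methylthio group on the carbon opposite. N7 is the inner nitrogen of the chain, bonded to that ring; N3 is the middle nitrogen, with a formal plus charge; N8 is the end nitrogen, with a formal minus charge. The other molecule, `[CH:2]#[C:5]OC`, is methoxyacetylene. C5 carries the methoxy oxygen, and C2, at the other end of the triple bond, carries one hydrogen.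

Which end meets which? The drawing pairs N7 with C5 and N8 with C2. In the product, `COc1cnnn1-c1ccc(SC)cc1`, a triazole, the nitrogen with the aryl group is therefore bonded to the carbon with the methoxy group.

And what has to be broken? As drawn, no bond is lost outright. C5-C2 is drawn triple on the left and is a ring bond on the right. N7-N3 and N3-N8 are drawn double in the azide and are ring bonds in the product, which carries no formal charges. At the saddle point the reacting atoms form a ring of five atoms.

The barriers told here are electronic energies, all at B3LYP-D3(BJ)/def2-SVP; every structure stays as optimised in the gas phase; a solvent model changes the energy alone; each barrier stands above the separated molecules. This step has a barrier of 12.7 kcal/mol in the gas phase and one of 14.7 kcal/mol in a conductor-like polarizable continuum model of acetonitrile, and the shift is +2.0 kcal/mol. Across the 486 steps counted in this class, this change of medium moves the barrier by +2.0 kcal/mol in the median; +1.0 kcal/mol to +3.1 kcal/mol covers eight of ten steps; this step, itself counted, lies within that span. With a further step of the class in view, its barrier in the gas phase plus 2.0 kcal/mol stands for the one in the conductor-like model of acetonitrile, in most cases within 1.1 kcal/mol, the span's greatest distance from the median; the margin tells how well the one medium's barrier can stand in for the other's, nothing on the continuum model's accuracy; more than half of the median shift is margin here (1.1 kcal/mol of 2.0 kcal/mol): the direction carries to a further step, the size much less so. For the step at hand, 12.7 kcal/mol plus 2.0 kcal/mol gives 14.7 kcal/mol, the very value computed in the conductor-like model of acetonitrile, to the tenth; had nothing been added, 2.0 kcal/mol would lie between the two.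

How often such an estimate holds was counted on some computed cases of the class; for further cases it may hold less often.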